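What stands on the reacting atoms in `C/[N:1]=[N+:6](\C)[N-:3]C1CC1.CC(=O)[C:8]#[CH:5]>>CC(=O)[C:8]1=[CH:5][N:1](C)[N:6](C)[N:3]1C1CC1`? The three-nitrogen chain of `C/[N:1]=[N+:6](\C)[N-:3]C1CC1` carries a methyl group on N1, a methyl group on N6 and a cyclopropyl group on N3. The alkyne `[CH:5]#[C:8]C(C)=O` carries an acetyl group on C8 and a hydrogen on C5.

The step drawn here, read from left to right, is a 1,3-dipolar cycloaddition of an azimine to an alkyne.

Where do the formal charges lie? In the chain, N6 carries the positive charge and N3 the negative charge; N1 is joined to N6 by a double bond and N6 to N3 by a single bond. The product `CC(=O)C1=CN(C)N(C)N1C1CC1` is drawn with neither charge.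

Which bonds change? Two bonds form: N1-C5 joins the nitrogen end bearing methyl to the alkyne carbon bearing hydrogen, and N3-C8 joins the nitrogen end bearing cyclopropyl to the alkyne carbon bearing acetyl. N1-N6 drops to a single bond. C5-C8, a triple bond as drawn in the alkyne, is a double bond in the product.

What does the product contain? A ring of five atoms runs from C8 through C5, N1 and N6 to N3 and back to C8.

A solvent model enters by single points alone, on the geometries optimised in the gas phase; all barriers rest on electronic energies from B3LYP-D3(BJ)/def2-SVP; every barrier is taken from the separated molecules.

For this step a barrier of 2.4 kcal/mol in the gas phase stands beside one of 3.0 kcal/mol in a conductor-like polarizable continuum model of acetonitrile: the change of medium shifts the barrier by +0.6 kcal/mol.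

With 406 steps of this class counted, this change of medium moves the barrier by +3.6 kcal/mol in the median; +1.4 kcal/mol to +5.9 kcal/mol covers eight of ten steps; this step, itself counted, lies below that span.

For a further step that belongs to this class, the class's rule gives that step's barrier in the conductor-like model of acetonitrile as the one in the gas phase plus 3.6 kcal/mol; the margin on that is 2.3 kcal/mol (so far does the span reach from its median); the margin speaks of the shift alone and leaves open whether the continuum model is right; the margin of this class is larger than half of its median shift (2.3 kcal/mol against 3.6 kcal/mol): in eight of ten counted steps the barrier shifts the same way, by +1.4 kcal/mol at one end and +5.9 kcal/mol at the other.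

On the present step 2.4 kcal/mol plus 3.6 kcal/mol comes out at 6.0 kcal/mol; computed in the conductor-like model of acetonitrile, the barrier is 3.0 kcal/mol, and that leaves 3.0 kcal/mol, outside the margin; with nothing added the gap would be 0.6 kcal/mol: on this step the rule does worse than leaving the barrier as it is. This step's gas-phase barrier is better taken from ωB97M-V/def2-TZVP, which on the same geometries gives 9.9 kcal/mol.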